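The bonds that have to be made and broken are read from the labelled reaction `CCOC(=O)[C:4]1=[C:7](C(=O)OC)[CH2:5][N:2]=[N:1][CH2:6]1>>CCOC(=O)[C:4]([C:7](C(=O)OC)=[CH2:5])=[CH2:6].[N:2]#[N:1]`. As drawn, from left to right, this step is a retro-Diels-Alder loss of dinitrogen from a 3,6-dihydropyridazine to a diene. The reactant is a six-membered ring of four carbon atoms and two nitrogen atoms. A double bond joins N1 and N2, and a second double bond joins C4 and C7. C5 and C6 are methylene carbons, each with two hydrogens: C5 links N2 to C7, and C6 links N1 to C4. C4 carries an ethyl ester group and C7 a methyl ester group. Two bonds break, C5-N2 and C6-N1, and no bond forms between atoms that are apart in the reactant. N1-N2 rises to a triple bond in the dinitrogen molecule that departs. C5-C7 rises to a double bond, and C4-C6 likewise rises to a double bond, which makes C5 and C6 the methylene ends of the product. C7-C4 drops to a single bond. The diene is the four-carbon chain C5, C7, C4, C6, with the methyl ester group on the inner carbon C7 and the ethyl ester group on the inner carbon C4. Every barrier here is an electronic energy at B3LYP-D3(BJ)/def2-SVP; barriers are heights above the reactant at its lowest located minimum; nothing was optimised in a solvent model: the gas-phase geometries are kept, and the energy in such a model is computed on them as they are. This step has a barrier of 10.0 kcal/mol in the gas phase and one of 11.5 kcal/mol in a conductor-like polarizable continuum model of acetonitrile, a shift of +1.5 kcal/mol with the change of medium. Taking the 345 counted steps of the class together, a median shift of +1.9 kcal/mol is found, and a span of +0.8 kcal/mol to +2.3 kcal/mol for eight of ten; this step belongs to those counted and lies within that span. With a further step of the class in view, the estimate of the barrier in the conductor-like model of acetonitrile is the value in the gas phase plus 1.9 kcal/mol; the margin that goes with the estimate is 1.1 kcal/mol (so far does the span reach from its median); that margin is on the change of medium alone; at 1.1 kcal/mol the margin is over half of the median's 1.9 kcal/mol: the rule says which way the barrier shifts rather than how far. For the step at hand, 10.0 kcal/mol plus 1.9 kcal/mol gives 11.9 kcal/mol; the barrier computed in the conductor-like model of acetonitrile is 11.5 kcal/mol, and that leaves 0.4 kcal/mol, inside the margin; the barrier in the gas phase, left as it is, lies 1.5 kcal/mol from the value computed in the conductor-like model of acetonitrile.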